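`c1ccc([N+:9](=[CH2:7])[O-:4])cc1.COC[C:6]#[N:5]>>COC[C:6]1=[N:5][CH2:7][N:9](c2ccccc2)[O:4]1`

`COC(=O)C[N+:9](=[CH2:7])[O-:4].COC[C:6]#[N:5]>>COC[C:6]1=[N:5][CH2:7][N:9](CC(=O)OC)[O:4]1`

Taken from left to right as drawn, each of the two reactions is a 1,3-dipolar cycloaddition of a nitrone to a cyano group.

Same in both: the left-hand side pairs a nitrone with the cyano partner. The partner has the triple bond N5-C6, with a methoxymethyl group on C6. In the nitrone, N9 is bonded to O4 and double-bonded to a methylene end, C7, with a formal plus charge on N9 and a formal minus charge on O4. The right-hand side of the phenyl member and of the (methoxycarbonyl)methyl member is a single molecule, a five-membered ring running C6, N5, C7, N9, O4. Two bonds are new there: C7-N5 and O4-C6. No bond is gone outright as drawn: C7-N9 drops to a single bond, N5-C6 drops to a double bond, and the formal charges on N9 and O4 are gone. The one group changed from member to member is the group on N9. In the phenyl member, one ring carbon of the phenyl group is bonded to N9. In the (methoxycarbonyl)methyl member, a methylene carbon is bonded to N9 and stands between N9 and the ester group. On both sides of each reaction the group sits on N9, an atom whose bonds change, and on the right-hand side N9 is a ring atom bonded to C7 and O4.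

Both reaction energies are defined alike: the difference between the separate, relaxed molecules of the two sides, with the left-hand side subtracted; a difference of 1.0 kcal/mol or less is too close to call; above that, the lower reaction energy is the more negative or less positive one; neither the kind of energy nor the level changes: each number is an electronic reaction energy at B3LYP-D3(BJ)/def2-SVP; the four numbers rest on the structures optimised in the gas phase.

In the gas phase the reaction energy of the phenyl member is -32.8 kcal/mol and that of the (methoxycarbonyl)methyl member -32.0 kcal/mol; neither is named as the lower, since 0.8 kcal/mol is too close to call.

The phenyl member has a reaction energy of -29.8 kcal/mol in a conductor-like polarizable continuum model of toluene, the (methoxycarbonyl)methyl member one of -28.0 kcal/mol: a difference of 1.8 kcal/mol, and the phenyl member lies lower.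

The difference, the (methoxycarbonyl)methyl member's reaction energy less the phenyl member's, is what a formal exchange would cost or give: the (methoxycarbonyl)methyl member's reaction forwards together with the phenyl member's backwards.

Putting the conductor-like model of toluene in place of the gas phase shifts the phenyl member's reaction energy by +3.0 kcal/mol and the (methoxycarbonyl)methyl member's by +4.0 kcal/mol; that takes the difference from +0.8 kcal/mol to +1.8 kcal/mol: a change of 1.0 kcal/mol.

For 48 counted pairs from 43 reactions of the class, this change of medium shifts a reaction energy by 2.7 kcal/mol and the difference within a pair by 0.4 kcal/mol, median sizes; in eight pairs out of ten the difference changes by at most 1.5 kcal/mol; 27 pairs can be ranked in the gas phase, and in the conductor-like model of toluene the ranking is unchanged in 25, reversed in none and lost, as too close, in 2; this pair is one of the pairs counted for the class.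

For a pair of the class that was not counted, the difference in the gas phase is kept as the estimate in the conductor-like model of toluene, with 1.5 kcal/mol either way covering eight cases out of ten; of the 27 ranked pairs the ranking survives in 25; a difference changes by 0.4 kcal/mol in the median, a reaction energy on its own shifts by 2.7 kcal/mol: at least twice as much; the counts compare one setting with the other and give no verdict on the continuum model.

In this pair the difference changes by 1.0 kcal/mol, within the rule's 1.5 kcal/mol; in the gas phase no lower member can be named, while in the conductor-like model of toluene the phenyl member lies lower.

How often such an estimate holds was counted on some computed cases of the class; for further cases it may hold less often.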